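`Brc1ccc(/[CH:1]=[CH:2]/[O:5][CH2:9][C:6]#[CH:4])cc1>>Brc1ccc([C@H:1]([CH:4]=[C:6]=[CH2:9])[CH:2]=[O:5])cc1`

`CCOC(=O)/[CH:1]=[CH:2]/[O:5][CH2:9][C:6]#[CH:4]>>CCOC(=O)[C@H:1]([CH:4]=[C:6]=[CH2:9])[CH:2]=[O:5]`

The two reactions drawn here belong to one class: read from left to right, each is a propargyl Claisen-type [3,3]-sigmatropic rearrangement to an allene.

One thing differs between the two drawings: the group on C1. The 4-bromophenyl member has a benzene ring there, with bromine para to the point of attachment; the ethoxycarbonyl member has an ethyl ester group, attached through its carbonyl carbon. Note the position: this group sits directly on a reacting atom, and C1 is an atom that gains a bond. The group itself keeps all its own bonds.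

The rest of each molecule is the same. It's an ether: O5 links C2, one end of the double bond C1-C2, to the methylene carbon C9 of a propargyl unit, whose triple bond C6-C4 ends at C4. Reacting atoms as a chain: C1, C2, O5, C9, C6, C4. In both members, C1-C4 forms, joining the chain's two ends, and O5-C9 breaks, cutting its middle bond. C2-O5 rises to a double bond and C1-C2 drops to a single bond, which leaves an aldehyde. C9-C6 rises to a double bond and C6-C4 goes from triple to double, which leaves an allene running C4, C6, C9, with C9 as a methylene end. In each product, C1 holds four different substituents: hydrogen, the aldehyde carbon C2, the allene end C4, and either the 4-bromophenyl group or the ethoxycarbonyl group.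

One set of geometries, from B3LYP-D3(BJ)/def2-SVP, serves both levels; all barriers here are electronic energies in the gas phase; no lower barrier is named where the two lie within 1.0 kcal/mol; the two barriers have the same kind of zero: the reactant at its lowest located minimum.

At B3LYP-D3(BJ)/def2-SVP, the 4-bromophenyl member has a barrier of 26.8 kcal/mol and the ethoxycarbonyl member one of 30.2 kcal/mol; the gap is 3.4 kcal/mol, and the lower barrier is the 4-bromophenyl member's.

For the 4-bromophenyl member the barrier at B3LYP-D3(BJ)/def2-TZVP is 25.2 kcal/mol, for the ethoxycarbonyl member it is 29.0 kcal/mol, a gap of 3.8 kcal/mol with the 4-bromophenyl member as the lower.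

Set against B3LYP-D3(BJ)/def2-SVP, B3LYP-D3(BJ)/def2-TZVP moves the 4-bromophenyl member's barrier by -1.6 kcal/mol and the ethoxycarbonyl member's by -1.2 kcal/mol; the gap, the ethoxycarbonyl member's barrier less the 4-bromophenyl member's, goes from +3.4 kcal/mol to +3.8 kcal/mol: a move of 0.4 kcal/mol.

With 79 pairs of 54 reactions of this class counted, 1.2 kcal/mol is the median size of a barrier's move and 0.3 kcal/mol that of a gap's; eight of ten gaps move by 0.4 kcal/mol or less; where the gap is called at B3LYP-D3(BJ)/def2-SVP, in 64 pairs, the order holds at B3LYP-D3(BJ)/def2-TZVP in 64, turns in none and is too close to call in none; this pair is among those counted.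

Where a further pair of the class comes in, take the gap at B3LYP-D3(BJ)/def2-SVP as the estimate of the gap at B3LYP-D3(BJ)/def2-TZVP, usually to within 0.4 kcal/mol; a single barrier is another matter: its median move, 1.2 kcal/mol, is at least twice the gap's, 0.3 kcal/mol; these numbers leave aside how near either level comes to the truth.

With 0.4 kcal/mol, the move of this pair's gap lies within the allowance of 0.4 kcal/mol; the order of the two holds, with the 4-bromophenyl member the lower at B3LYP-D3(BJ)/def2-SVP as at B3LYP-D3(BJ)/def2-TZVP.

How often such an estimate holds was counted on some computed cases of the class; for further cases it may hold less often.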